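Student: What actually changes at the reacting atoms in `C1CC2CC[N:7]1C/C2=C/c1cc(no1)-c1ccc(C)cc1.C[CH2:3][Br:1]>>Cc1ccc(-c2cc(/C=C3/C[N@+:7]4([CH2:3]C)CC[C@H]3CC4)on2)cc1.[Br-:1]`?

Tutor: Begin with the neighbours of the two reacting atoms, as drawn. N7 is a bridgehead nitrogen of the bicyclic amine, with three carbon neighbours and no hydrogen. One of those neighbours is a methylene group, and next to it stands a ring carbon with a double bond to a side-chain carbon. That side-chain carbon bears a five-membered ring with adjacent oxygen and nitrogen atoms, and that ring bears a methylphenyl group. C3 is the methylene carbon of the bromoethane, and it carries two hydrogens, a methyl group and Br1.

What happens here is an SN2 attack on an alkyl halide by a tertiary amine.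

One new bond appears, so N7-C3 forms, and C3-Br1 breaks. In the product, N7 has four carbon neighbours and a formal positive charge, and Br1 is a bromide anion. That leaves several open questions for us. How far apart are these atoms at the transition state? How are they arranged around C3? How much bonding remains in one bond, and how much exists in the other? Which partner gives electrons? And how high does the barrier lie?

Take the distances to begin with. The transition state has 1.97 Å for N7-C3 and 2.52 Å for C3-Br1 in the transition state, with N7-C3-Br1 at 161° in the transition state. Set beside these stand a C3-Br1 distance of 1.96 Å at the reactant end of the path and an N7-C3 distance of 1.51 Å in the path's last minimum.

Distances alone leave the bonding open, so we turn to bond orders. Charges and Wiberg bond orders stem from GFN2-xTB. The optimised structure shows an N7-C3 bond order of 0.35 at the transition state and a C3-Br1 bond order of 0.53.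

Now, which way does charge move between the two partners? In the calculation, the substrate has given up charge at the transition state, and the bromoethane has taken up charge at the saddle point.

That brings us to the height of the barrier. The origin of both energies and geometries is a neural network potential named OrbMol v2. Energies are gas-phase electronic energy, measured from the separated molecules, where nothing else is named. For this step, the calculation arrives at a barrier of 24.5 kcal/mol. The barrier rests on a single initial conformer. The potential was trained to match ωB97M-V in def2-TZVPD.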